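`O=c1o[cH:3][cH:5][cH:8][cH:9]1.CC(=O)N(C)[CH:7]=[CH2:2]>>CC(=O)N(C)[C@@H:7]1[C@H:9]2C(=O)O[C@H:3]([CH:5]=[CH:8]2)[CH2:2]1`

`O=c1o[cH:3][cH:5][cH:8][cH:9]1.Cc1ccc([CH:7]=[CH2:2])cc1>>Cc1ccc([C@H:7]2[C@@H:9]3C(=O)O[C@@H:3]([CH:5]=[CH:8]3)[CH2:2]2)cc1`

The two reactions drawn here belong to one class: read from left to right, each is a Diels-Alder reaction of a 2-pyrone with an alkene.

One change separates the two drawings, and it sits on C7: the acetyl(methyl)amino member has a nitrogen there, carrying a methyl group and an acetyl group, and the 4-methylphenyl member has a benzene ring there, with a methyl group on the ring carbon opposite the point of attachment. Everything else is common to both. The pyrone is a six-membered ring; going round from its carbonyl carbon, the atoms are the ring oxygen, C3, C5, C8 and C9. Its diene runs from C3 to C9. The alkene partner has its double bond between C7 and C2, and C2 is an unsubstituted methylene end.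

Two bonds form: C9-C7 and C3-C2. No bond breaks as drawn. Within the pyrone ring, C5-C3 and C9-C8 drop to single bonds and C8-C5 rises to a double bond. C7-C2 drops to a single bond. The changed group therefore stands directly on an atom that gains a bond, and C2 is its neighbour.

Each product is a bicyclic lactone. C3 and C9 are the bridgeheads, joined by three two-atom bridges: the ester link, the C8-C5 double bond and the saturated C7-C2 unit. The group stays on C7, next to bridgehead C9.

All barriers here come from one level, B3LYP-D3(BJ)/def2-SVP, in the gas phase; either member's barrier starts from the separated molecules; each structure is optimised at B3LYP-D3(BJ)/def2-SVP, and the harmonic frequencies are computed on it at the same level; which barrier is the lower is said only for gaps over 1.0 kcal/mol; for the free energies every molecule counts as an ideal gas at 1 atm and 298.15 K; the free energy, unlike the electronic energy, counts that two separate molecules give up free motion to reach one saddle point.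

In electronic energy, the acetyl(methyl)amino member has a barrier of 16.2 kcal/mol and the 4-methylphenyl member one of 13.3 kcal/mol, a gap of 2.9 kcal/mol with the 4-methylphenyl member as the lower.

The acetyl(methyl)amino member comes to a barrier of 30.5 kcal/mol in free energy, the 4-methylphenyl member to one of 28.2 kcal/mol, a gap of 2.3 kcal/mol with the 4-methylphenyl member as the lower.

Going from electronic energy to free energy, the barrier of the acetyl(methyl)amino member moves by +14.3 kcal/mol, that of the 4-methylphenyl member by +14.9 kcal/mol; the gap, the 4-methylphenyl member's barrier less the acetyl(methyl)amino member's, goes from -2.9 kcal/mol to -2.3 kcal/mol: a move of 0.6 kcal/mol.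

Across 168 counted pairs of 123 reactions in this class, 14.9 kcal/mol is the median size of a barrier's move and 0.4 kcal/mol that of a gap's; eight of ten gaps move by 0.7 kcal/mol or less; where the gap is called in electronic energy, in 120 pairs, the order holds in free energy in 109, turns in 1 and is too close to call in 10; this pair is one of those counted.

When a further pair of the class is taken up, the gap in free energy is usually found within 0.7 kcal/mol of the gap in electronic energy; a single barrier is another matter: its median move, 14.9 kcal/mol, is at least twice the gap's, 0.4 kcal/mol; these numbers leave aside how near the harmonic treatment comes to the truth.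

Worked on this pair: a move of 0.6 kcal/mol, within the allowance of 0.7 kcal/mol; and the order stands: the lower barrier is the 4-methylphenyl member's in electronic energy and in free energy.

How often such an estimate holds was counted on some computed cases of the class; for further cases it may hold less often.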